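Question: how does the five-membered ring `C[C:7]1=[N:9][O:4][NH:2][CH2:8]1` come apart into `[NH:2]=[CH2:8]` and `C[C-:7]=[N+:9]=[O:4]`, where on the path does the saddle point lie, and how high is the barrier?

Start with the ring as drawn. C7 carries a methyl group and is double-bonded to N9. N9 is bonded to O4, and O4 to N2, which bears one hydrogen. N2 is bonded to the methylene carbon C8, and C8 closes the ring back to C7. Two ring bonds are given up: C8-C7 breaks and N2-O4 breaks. The atoms C8 and N2 leave as one fragment, in which C8-N2 rises to a double bond. The atoms C7, N9 and O4 leave as the other fragment, in which N9-O4 rises to a double bond as drawn, with the methyl group still on C7. No new bond is made between atoms that were apart, and no atom migrates. At the transition state the reacting atoms form a ring of five atoms.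

What would one expect from these structures alone? The forecaster reasoned that the cost is the unmaking of two sigma bonds, partly repaid by the new pi systems of the fragments. It reasoned that such a ring opening runs uphill, so the transition state should lie late on the path. The forecaster thought the nitrogen-oxygen bond the weaker of the two, with lone pairs that repel one another, so N2-O4 should change before C8-C7. The forecaster argued that the two ruptures are coupled through the same ring, so a single stage through one saddle was expected, with no ring-opened intermediate. The barrier should be the endothermicity plus an intrinsic cost on top.

Now follow the path from the reactant end. Two conventions come beforehand: the level is B3LYP-D3(BJ)/def2-SVP in the gas phase and the energies are given in electronic energy, unless something else is named; a barrier is counted from the minimum at the reactant end of the path; and bond orders are Wiberg bond orders in the IAO basis. The thing to look at near the start is where the two ring bonds stand: at 2% of the stretch of the path in which the bonds change the electronic energy at B3LYP-D3(BJ)/def2-SVP in the gas phase is 3.6 kcal/mol above the minimum at the reactant end of the path, with C8-C7 at 1.53 Å (bond order 0.97), N2-O4 at 1.62 Å (0.84). Next, look for each bond's midpoint. In the calculation, N2-O4 is half changed at 41% of the stretch of the path in which the bonds change, and C8-C7 is half changed at 56% of that stretch. On the sequence of the two bonds, the blind forecast that N2-O4 would change before C8-C7 along the path has the numbers leaning its way: they put N2-O4 ahead, though not by enough on every measure for a firm call.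

Where is the top of the path? The calculation finds that the transition state comes at 59% of the stretch of the path in which the bonds change. The blind forecast that the transition state would be late holds: judged by how far the bond changes have come, the transition state is late. The geometry's own level yields a barrier of 27.4 kcal/mol in electronic energy above the minimum at the reactant end of the path at B3LYP-D3(BJ)/def2-SVP in the gas phase. A single-point energy on the same geometries gives a barrier of 38.5 kcal/mol in electronic energy above the minimum at the reactant end of the path at ωB97M-V/def2-TZVP//B3LYP-D3(BJ)/def2-SVP in the gas phase. As for the height, the blind forecast of 40.0 kcal/mol for the barrier in electronic energy above the minimum at the reactant end of the path at B3LYP-D3(BJ)/def2-SVP in the gas phase was 12.6 kcal/mol too high.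

Beyond the saddle point, what remains to inspect is the separation of the two fragments near the end of the stretch: at 97% of the stretch of the path in which the bonds change the electronic energy at B3LYP-D3(BJ)/def2-SVP in the gas phase is 17.4 kcal/mol above the minimum at the reactant end of the path, with C8-C7 at 2.47 Å (bond order 0.07), N2-O4 at 2.54 Å (0.05). Regarding the number of stages, the blind forecast that the path would run in one stage holds: the path runs in one stage.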